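`CO[C:1]([O:3][C@@H:4](OC(C)C)[CH:2]=[CH2:7])=[CH2:5]`

I start with the ring. Six atoms carry every change: C1, O3, C4, C2, C7, C5. At the saddle point these reacting atoms form a ring of six, and its shape is a chair.

The reactant is `CO[C:1]([O:3][C@@H:4](OC(C)C)[CH:2]=[CH2:7])=[CH2:5]`. I read it atom by atom. C1 bears a methoxy group, the oxygen O3 and a double bond to the methylene C5. O3 leads on to C4. C4 bears an isopropoxy group and the vinyl group made of C2 and C7. The two methylene ends, C5 and C7, are unbonded.

Now the product, `CO[C:1](=[O:3])[CH2:5][CH2:7]/[CH:2]=[CH:4]/OC(C)C`. C5-C7 forms. O3-C4 breaks. C1-O3 rises to a double bond, and that gives the ester group. C4-C2 rises to a double bond, and that gives the enol ether end. C5-C1 drops to a single bond. C2-C7 drops to a single bond. One bond forms, one breaks, four change their order. I commit to that as the step.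

The geometries come next. The saddle point and the minima on both sides were optimised at B3LYP-D3(BJ)/def2-SVP; each other level is a single point on those geometries.

What is open? How high is the barrier at the geometry's own level? What do the other levels give for the same saddle point? Which way does each shift go, and by how much?

I need a convention: energies are given in electronic energy at B3LYP-D3(BJ)/def2-SVP in the gas phase, unless something else is named, and a barrier is counted from the reactant at its lowest located minimum.

For the climb from the reactant to the chair, on the geometries optimised at B3LYP-D3(BJ)/def2-SVP, the saddle point's and those of the minima on both sides, the barrier in electronic energy above the reactant at its lowest located minimum in the gas phase comes to 13.9 kcal/mol at B3LYP-D3(BJ)/def2-SVP, 13.1 kcal/mol at B3LYP-D3(BJ)/6-31G(d), 12.7 kcal/mol at B3LYP-D3(BJ)/def2-TZVP, 20.3 kcal/mol at M06-2X/6-311+G(d,p) and 20.6 kcal/mol at ωB97X-D/def2-SVP.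

Now the reaction energies. I take the geometry's own level, and the step has a reaction energy in electronic energy between the separate, relaxed molecules of the two sides at B3LYP-D3(BJ)/def2-SVP in the gas phase that comes to -35.9 kcal/mol. Next I find a reaction energy in electronic energy between the separate, relaxed molecules of the two sides at B3LYP-D3(BJ)/6-31G(d)//B3LYP-D3(BJ)/def2-SVP in the gas phase that comes to -37.0 kcal/mol. Then comes a reaction energy in electronic energy between the separate, relaxed molecules of the two sides at B3LYP-D3(BJ)/def2-TZVP//B3LYP-D3(BJ)/def2-SVP in the gas phase that comes to -35.5 kcal/mol. I move on and find a reaction energy in electronic energy between the separate, relaxed molecules of the two sides at M06-2X/6-311+G(d,p)//B3LYP-D3(BJ)/def2-SVP in the gas phase that comes to -34.5 kcal/mol. The remaining level yields a reaction energy in electronic energy between the separate, relaxed molecules of the two sides at ωB97X-D/def2-SVP//B3LYP-D3(BJ)/def2-SVP in the gas phase that comes to -37.4 kcal/mol.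

Now the shifts of the barrier, in the same order of levels. Going from B3LYP-D3(BJ)/def2-SVP to B3LYP-D3(BJ)/6-31G(d)//B3LYP-D3(BJ)/def2-SVP, in electronic energy in the gas phase, moves the barrier, counted from the reactant at its lowest located minimum, by 0.8 kcal/mol, which counts as about the same. Going from B3LYP-D3(BJ)/def2-SVP to B3LYP-D3(BJ)/def2-TZVP//B3LYP-D3(BJ)/def2-SVP, in electronic energy in the gas phase, lowers the barrier, counted from the reactant at its lowest located minimum, by 1.2 kcal/mol. Going from B3LYP-D3(BJ)/def2-SVP to M06-2X/6-311+G(d,p)//B3LYP-D3(BJ)/def2-SVP, in electronic energy in the gas phase, raises the barrier, counted from the reactant at its lowest located minimum, by 6.4 kcal/mol. Going from B3LYP-D3(BJ)/def2-SVP to ωB97X-D/def2-SVP//B3LYP-D3(BJ)/def2-SVP, in electronic energy in the gas phase, raises the barrier, counted from the reactant at its lowest located minimum, by 6.6 kcal/mol.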